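What barrier does the calculation give for the step `CC(N)(C[CH2:7][CH2:1][OH:4])[C:3](O)=[O:8]>>CC1(N)C[CH2:7][C:3]1(O)[OH:8].[O:4]=[CH2:1]`, where does that barrier stand among the steps of its class, and what does that say for a next step of the class? In this step, as in every member of its class, a carbon-carbon bond forms, a hydrogen-oxygen bond forms, a carbon-carbon bond breaks, a hydrogen-oxygen bond breaks, a carbon-oxygen single bond becomes a double bond and a carbon-oxygen double bond becomes a single bond; the members are steps that start from one molecule, all from two public data sets and recomputed here. The sorting looks at the changing bonds and at which of them share an atom, at nothing beyond in the molecule; the members hold up to 10 non-hydrogen atoms. The acid carbon C3 bears the doubly bonded oxygen O8 and a hydroxy group, and it is joined directly to a quaternary carbon. That quaternary carbon also bears a methyl group, an amino group and a chain of three carbons that ends in a primary alcohol. At the other end of this chain, the methylene carbon C1 bears the hydroxy oxygen O4, and O4 bears H4. C7 is the methylene next to C1, and one further methylene links C7 to the quaternary carbon. The reactant is thus an amino acid with an alcohol on its side chain. Two bonds break and two form. C1-C7 breaks, and the new bond C7-C3 forms. H4 passes from O4 to O8: O4-H4 breaks and O8-H4 forms. C1-O4 rises to a double bond, and C3-O8 drops to a single bond. At the saddle point the reacting atoms C7, C3, O8, H4, O4 and C1 form a ring of six atoms. Two molecules result: formaldehyde, made of C1 and O4, and a cyclobutane whose new ring holds C3, C7, the methylene and the quaternary carbon, with two hydroxy groups on C3. Barriers from the minimum at the reactant end of the path, in electronic energy, in the gas phase, on geometries optimised at B3LYP-D3(BJ)/def2-SVP. From B3LYP/def2-SVP to B3LYP-D3(BJ)/def2-SVP this step's barrier goes from 75.8 kcal/mol to 75.3 kcal/mol: by -0.5 kcal/mol. Eight of ten of the 178 steps of its class computed alike show a move between -1.9 kcal/mol and 0.0 kcal/mol, with a median of -0.9 kcal/mol: this step lies inside that span. The class's median move, -0.9 kcal/mol, is smaller than the allowance, so it is the allowance that counts; the barrier at B3LYP-D3(BJ)/def2-SVP of a next step computed alike is estimated by its barrier at B3LYP/def2-SVP with the class's median added, give or take 1.0 kcal/mol: the sum lay that near in eight of ten or more of the steps counted. If nothing is added, this step's barrier at B3LYP/def2-SVP is 0.5 kcal/mol off the one at B3LYP-D3(BJ)/def2-SVP; with the median added the sum reads 74.9 kcal/mol and misses by 0.4 kcal/mol: within the allowance. This step is one of the 178 steps counted.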